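`C=C/[CH:3]=[CH:8]\[CH:4]=[CH:5]/[CH2:2]C(F)(F)F>>C=C[CH2:3]/[CH:8]=[CH:4]\[CH:5]=[CH:2]\C(F)(F)F`

`C=C/[CH:3]=[CH:8]\[CH:4]=[CH:5]/[CH2:2]c1ccc([N+](=O)[O-])cc1>>C=C[CH2:3]/[CH:8]=[CH:4]\[CH:5]=[CH:2]\c1ccc([N+](=O)[O-])cc1`

One class holds both reactions shown: taken from left to right as drawn, either one is a [1,5]-sigmatropic hydrogen shift.

The single change between the two structures is the group on C2: the trifluoromethyl member has a trifluoromethyl group there, and the 4-nitrophenyl member has a 4-nitrophenyl group, bonded through a ring carbon. On the left-hand side of each reaction stands an open chain: a vinyl end, then the double bonds C8-C3 and C5-C4, then C2, a saturated carbon carrying two hydrogens, one of them H2, and the changed group. On the right-hand side stands an isomer of that chain. Here C3 is the saturated carbon, with two hydrogens, one of them the former H2, and a bond to the vinyl end, while C2 carries one hydrogen and the changed group. For both members, H2-C3 forms and H2-C2 breaks. C2-C5 rises to a double bond, and C4-C8 rises to a double bond. C5-C4 drops to a single bond, and C8-C3 drops to a single bond. On both sides the changed group sits directly on C2, an atom whose bonds change: on the left-hand side C2 is the carbon holding H2, and on the right-hand side it is one end of the double bond C2-C5.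

The level B3LYP-D3(BJ)/def2-SVP and the gas phase are common to the four reaction energies; which member has the lower, that is the more negative, reaction energy is said only for differences above 1.0 kcal/mol; right-hand side less left-hand side, taken between the reactant and the product, each at its lowest located minimum: that is either member's reaction energy; reactants and products keep the structures optimised at B3LYP-D3(BJ)/def2-SVP, where their harmonic frequencies are computed as well; the zero-point-corrected energy of a molecule is its electronic energy together with what its harmonic vibrations hold at absolute zero.

The reaction energies in electronic energy are 7.8 kcal/mol (the trifluoromethyl member) and 0.6 kcal/mol (the 4-nitrophenyl member); the 4-nitrophenyl member's reaction energy is the lower of the two, by 7.2 kcal/mol.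

In the zero-point-corrected energy, 7.3 kcal/mol is computed as the reaction energy of the trifluoromethyl member, 0.4 kcal/mol as that of the 4-nitrophenyl member; the 4-nitrophenyl member's reaction energy is the lower of the two, by 6.9 kcal/mol.

On paper, the 4-nitrophenyl member's reaction forwards and the trifluoromethyl member's backwards add up to an exchange, whose energy is the 4-nitrophenyl member's reaction energy less the trifluoromethyl member's.

The trifluoromethyl member's reaction energy shifts by -0.5 kcal/mol between electronic energy and the zero-point-corrected energy; the 4-nitrophenyl member's shifts by -0.2 kcal/mol: the difference goes from -7.2 kcal/mol to -6.9 kcal/mol, a change of 0.3 kcal/mol.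

From 105 reactions of this class 146 pairs were formed and counted: a reaction energy shifts by 0.2 kcal/mol in the median, a difference by 0.1 kcal/mol (sizes only); eight in ten differences change by 0.2 kcal/mol at most; a lower member can be named in electronic energy in 81 pairs: in the zero-point-corrected energy the same member is lower in 74, the other in none, and the call is too close in 7; that count includes this pair.

Given a further pair from this class, take the difference in the zero-point-corrected energy to be its value in electronic energy: within 0.2 kcal/mol of that value eight times out of ten; of the 81 ranked pairs the ranking survives in 74; one reaction energy alone shifts by 0.2 kcal/mol in the median, at least double the 0.1 kcal/mol of a difference; the accuracy of the harmonic treatment is not what these counts test.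

This pair's own difference changes by 0.3 kcal/mol between the two settings, outside the rule's 0.2 kcal/mol; the 4-nitrophenyl member stays the lower member, in electronic energy and in the zero-point-corrected energy.

How often such an estimate holds was counted on some computed cases of the class; for further cases it may hold less often.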